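What could the forecaster see, and what was hidden? It saw the reactant `C[CH2:4]OC(O)(O)[CH:9]=[O:3]`, the product `CC1OC(O)(O)C1O`, and the list of bonds that change. It saw no energy, no length and no bond order from the calculation.

The drawn structures say this much. C4 is the methylene carbon of the ethoxy group and carries H4. C9 is the aldehyde carbon, and O3 is its oxygen. C4-C9 forms, O3-H4 forms, and C4-H4 breaks. The product holds a ring of four atoms made of C4, the ether oxygen, the carbon with the two hydroxyl groups, and C9. O3 ends as a hydroxyl oxygen on C9.

How did the reasoning run from there? The forecaster pictured the hydrogen moving across the very bond that closes, through a tight arrangement of C4, H4, O3 and C9. It reasoned that such an arrangement would give poor overlap for the hydrogen shift, and that the small ring of the product would add to the cost. The forecaster concluded that the barrier should lie above that of a relaxed pericyclic hydrogen shift. The forecaster thought the groups on C4 would help the departure of H4 only slightly. It reasoned that a carbonyl double bond and a bond from carbon to hydrogen would be traded for a small ring, a carbon-carbon single bond and a hydroxyl group, and that the reaction should therefore cost energy. On that ground the forecaster expected a saddle point close to the product in look, with the new carbon-carbon bond advanced and with the hydrogen largely detached from carbon.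

What has to be known at the outset is the geometry of the saddle point, where the reacting atoms form a ring of four atoms. The new carbon-carbon contact comes out as C4-C9 at 1.86 Å at the transition state, against C4-C9 at 1.54 Å at the product end of the path. On this distance, the blind forecast of 2.05 Å for C4-C9 at the transition state is 0.19 Å longer than the calculated value. How far has the hydrogen left its carbon? The optimised structures have C4-H4 at 1.10 Å at the reactant end of the path and C4-H4 at 1.47 Å at the transition state. The forecast of 1.40 Å for C4-H4 is 0.07 Å shorter than the calculated value and counts as a hit. The hydrogen's other contact is O3-H4 at 1.36 Å.

Lengths alone do not tell where the saddle point stands between the two ends. For that question bond orders are needed: charges are IAO charges and bond orders are Wiberg bond orders in the IAO basis, at B3LYP-D3(BJ)/def2-SVP. In these terms C4-H4 stands at 77% of its change in bond order at the transition state, while C4-C9 stands at 52% of its change in bond order. For the bond to oxygen, O3-H4 stands at 26% of its change in bond order. Over all of them, on average the three forming and breaking bonds stand at 52% of their change in bond order. As to the look of the saddle point, the blind forecast that the transition state would be late does not hold: the saddle point is central.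

What remains is the height of the climb, and a convention has to be fixed: energies are given in electronic energy at ωB97M-V/def2-TZVP//B3LYP-D3(BJ)/def2-SVP in the gas phase, unless something else is named, and a barrier is counted from the minimum at the reactant end of the path. The two ends of the path are separated by a 2.0 kcal/mol reaction energy in electronic energy between the minima at the two ends of the path at ωB97M-V/def2-TZVP//B3LYP-D3(BJ)/def2-SVP in the gas phase. Does the choice of functional matter for the climb? One check yields an 82.2 kcal/mol barrier in electronic energy above the minimum at the reactant end of the path at M06-2X/def2-TZVP//B3LYP-D3(BJ)/def2-SVP in the gas phase. The reference calculation yields an 80.9 kcal/mol barrier in electronic energy above the minimum at the reactant end of the path at ωB97M-V/def2-TZVP//B3LYP-D3(BJ)/def2-SVP in the gas phase. Set against this number, the blind forecast of 52.0 kcal/mol for the barrier in electronic energy above the minimum at the reactant end of the path at ωB97M-V/def2-TZVP//B3LYP-D3(BJ)/def2-SVP in the gas phase lies 28.9 kcal/mol under the calculated value.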